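Which bonds have to be made and which broken, atom by atom, in `CS[c:8]1o[cH:6][cH:7][cH:3]1.C/[CH:4]=[CH:9]/C=O>>CS[C@:8]12O[C@H:6]([CH:7]=[CH:3]1)[C@@H:4](C)[C@@H:9]2C=O`? As drawn, from left to right, this step is a Diels-Alder reaction.

What are the two molecules on the left? `CS[c:8]1[cH:3][cH:7][cH:6]o1` is a furan, a five-membered ring of one oxygen and four carbons. The two ring carbons flanking the oxygen are C8 and C6: C8 bears a methylthio group and C6 a hydrogen. `C/[CH:4]=[CH:9]/C=O` is an open-chain aldehyde whose carbon-carbon double bond, C9-C4, is drawn trans. C9 bears the formyl group and C4 the methyl group.

Which bonds are new? There are two. C8-C9 forms between the sulfur-bearing ring carbon and the formyl-bearing carbon, and C6-C4 forms between the other flanking ring carbon and the methyl-bearing carbon.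

Which bonds are gone? As drawn, no atom parts from a neighbour; the loss lies in double bonds. C8-C3 drops to a single bond, C7-C6 drops to a single bond, and C9-C4 drops to a single bond. C3-C7 rises to a double bond.

What stands on the right? `CS[C@@:8]12[CH:3]=[CH:7][C@@H:6](O1)[C@@H:4](C)[C@@H:9]2C=O` is one molecule with a ring of six carbons, C8, C9, C4, C6, C7 and C3, and the furan's oxygen now bridges C8 and C6. The drawing gives a defined configuration at each of C8, C6, C4 and C9.

The class is one in which two molecules become one; the level is B3LYP-D3(BJ)/def2-SVP in the gas phase, for geometries and harmonic frequencies too; both reaction energies are differences between the separate, relaxed molecules of the two sides, product side less reactant side. The correction of this step is +3.3 kcal/mol: its reaction energy is -7.8 kcal/mol in electronic energy and -4.5 kcal/mol with zero-point energy. Zero-point energy is what vibrations hold even at absolute zero; one molecule made from two has more vibrations than the two had together. Whatever the class, over 22,029 computed steps in which two molecules become one, the largest with 28 non-hydrogen atoms, the corrections centre on a median of +4.5 kcal/mol, with four in five between +3.4 kcal/mol and +5.6 kcal/mol; for a similar step of a class not counted here: add 4.5 kcal/mol to its electronic reaction energy; margin 1.1 kcal/mol. That count is mostly of cycloadditions, though, and a whole class of any kind can lie outside its margin. For the 4,083 steps counted in this class alone the correction has a median of +5.1 kcal/mol and spans +3.6 kcal/mol to +5.6 kcal/mol in four cases of five; this step's own correction lies under that range. The reaction energy with zero-point energy of a further step of this class is estimated by its electronic reaction energy plus 5.1 kcal/mol, the margin being 1.5 kcal/mol (how far that range reaches from its median); a margin here is on the correction alone, not on the reaction energy's own accuracy. For this step the count of molecules alone leads to -3.3 kcal/mol, the calculation to -4.5 kcal/mol: a gap of 1.2 kcal/mol, outside the count's margin of 1.1 kcal/mol. The class's rule on this step: -7.8 kcal/mol plus 5.1 kcal/mol gives -2.7 kcal/mol, 1.8 kcal/mol from the computed -4.5 kcal/mol, outside the class's margin of 1.5 kcal/mol; of the two the rule by the count of molecules lands nearer.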